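Notes to self: start from the drawing, `FC(F)[CH2:5][OH:8].CS(=O)(=O)/[N:3]=[CH:1]/C>>FC(F)[CH:5]=[O:8].CS(=O)(=O)[NH:3][CH2:1]C`. C5 carries the difluoromethyl group, H5 and the oxygen O8, and O8 carries H8. N3 carries a methanesulfonyl group, and C1 carries a methyl group and one hydrogen.

Reading across the arrow, H5-C5 and O8-H8 break, while H5-C1 and H8-N3 form. C5-O8 rises to a double bond and C1-N3 drops to a single bond. The alcohol ends as an aldehyde and the imine ends as a sulfonamide.

The step drawn here, read from left to right, is an uncatalysed transfer of two hydrogens from an alcohol to an imine.

From the structures one would expect the sulfonyl group on N3 to make the reduction of the imine the part that pays for the step. The difluoromethyl group beside C5 should make the oxidation of the alcohol costlier than for an unfluorinated alcohol. The forecaster reasoned that a carbon-hydrogen bond and an oxygen-hydrogen bond must stretch at once in a cyclic geometry with no metal or strong acid or base to help. It reasoned that the difluoromethyl group should also make H5 leave reluctantly. The electrophilic imine and the cyclic relay should ease the passage, but the weakened hydride donor would offset much of that help. The forecaster inferred a value for the barrier from this balance, and it expected a slightly downhill reaction energy.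

How high is the saddle point? Energies are given in electronic energy at ωB97M-V/def2-TZVP//B3LYP-D3(BJ)/def2-SVP in the gas phase and a barrier is counted from the separated molecules, unless something else is named. The calculation arrives at a 31.0 kcal/mol barrier in electronic energy above the separated molecules at ωB97M-V/def2-TZVP//B3LYP-D3(BJ)/def2-SVP in the gas phase. The blind forecast of 33.0 kcal/mol for the barrier in electronic energy above the separated molecules at ωB97M-V/def2-TZVP//B3LYP-D3(BJ)/def2-SVP in the gas phase came out 2.0 kcal/mol too high, which counts as a hit.

That barrier belongs to one level, and the same structures can be scored at others. Side by side, one set of structures, the saddle point and the minima on both sides as optimised at B3LYP-D3(BJ)/def2-SVP, gives a barrier in electronic energy above the separated molecules in the gas phase of 19.0 kcal/mol at B3LYP-D3(BJ)/def2-SVP, 23.2 kcal/mol at B3LYP-D3(BJ)/6-31G(d), 31.1 kcal/mol at M06-2X/def2-TZVP, 28.7 kcal/mol at ωB97X-D/6-311+G(d,p) and 31.0 kcal/mol at ωB97M-V/def2-TZVP. Taken one at a time, from B3LYP-D3(BJ)/def2-SVP to B3LYP-D3(BJ)/6-31G(d)//B3LYP-D3(BJ)/def2-SVP the barrier, counted from the separated molecules, rises by 4.2 kcal/mol; both barriers are in electronic energy in the gas phase. Then, from B3LYP-D3(BJ)/def2-SVP to ωB97X-D/6-311+G(d,p)//B3LYP-D3(BJ)/def2-SVP the barrier, counted from the separated molecules, rises by 9.7 kcal/mol; both barriers are in electronic energy in the gas phase. Finally, from B3LYP-D3(BJ)/def2-SVP to M06-2X/def2-TZVP//B3LYP-D3(BJ)/def2-SVP the barrier, counted from the separated molecules, rises by 12.1 kcal/mol; both barriers are in electronic energy in the gas phase.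

Now for where the step leads. The path ends at a reaction energy of -0.3 kcal/mol in electronic energy between the minima at the two ends of the path at ωB97M-V/def2-TZVP//B3LYP-D3(BJ)/def2-SVP in the gas phase. The optimised structures also give a reaction energy of 0.6 kcal/mol in electronic energy between the minima at the two ends of the path at B3LYP-D3(BJ)/def2-SVP in the gas phase. The two sides also differ by a reaction energy of 0.2 kcal/mol in electronic energy between the separate, relaxed molecules of the two sides at ωB97M-V/def2-TZVP//B3LYP-D3(BJ)/def2-SVP in the gas phase. The blind forecast of -4.0 kcal/mol for the reaction energy in electronic energy between the separate, relaxed molecules of the two sides at ωB97M-V/def2-TZVP//B3LYP-D3(BJ)/def2-SVP in the gas phase came out 4.2 kcal/mol too low.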